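`Cl[C:6]([CH:3]=[CH2:2])=[CH2:4].c1ccc([C:1](c2ccccc2)=[S:5])cc1`

Reacting atoms and their neighbours first, straight off the drawing: two phenyl rings sit on C1, a chlorine sits on C6 right next to the methylene end C4, and the other methylene end, C2, has C3 with its one hydrogen as neighbour: `Cl[C:6]([CH:3]=[CH2:2])=[CH2:4].c1ccc([C:1](c2ccccc2)=[S:5])cc1>>Cl[C:6]1=[CH:3][CH2:2][C:1](c2ccccc2)(c2ccccc2)[S:5][CH2:4]1`.

As drawn, from left to right, this step is a hetero-Diels-Alder reaction of a diene with a thiocarbonyl compound.

On the left, the diene `[CH2:2]=[CH:3][C:6](=[CH2:4])Cl` is a chain of four carbons, C2, C3, C6 and C4, with double bonds C2-C3 and C6-C4 and the single bond C3-C6 between them. Its partner, the thiocarbonyl compound `[S:5]=[C:1](c1ccccc1)c1ccccc1`, has the carbon-sulfur double bond C1-S5, and C1 bears no hydrogen. On the right stands one molecule, `ClC1=CCC(c2ccccc2)(c2ccccc2)SC1`, a six-membered ring of five carbons and one sulfur.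

Two bonds are new on the product side: C2-C1 forms between a methylene end of the diene and the thiocarbonyl carbon, and C4-S5 forms between the other methylene end and the sulfur. No bond breaks outright in the drawing, but three double bonds are gone: C1-S5 drops to a single bond, C2-C3 drops to a single bond and C6-C4 drops to a single bond. C3-C6 rises to a double bond.

In the ring, C1 has four single bonds, to S5, to C2 and to its two phenyl rings. C4 is a methylene between S5 and C6, and C2 is a methylene between C3 and C1.

A reaction energy is the difference between the separate, relaxed molecules of the two sides; both levels are run on one set of geometries, from B3LYP-D3(BJ)/def2-SVP; the comparison is of electronic energies in the gas phase.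

At B3LYP-D3(BJ)/def2-SVP this step's reaction energy is -32.7 kcal/mol; at ωB97M-V/def2-TZVP it is -37.2 kcal/mol; that is a shift of -4.5 kcal/mol.

Over 160 counted steps of this class, shifts run from -5.9 kcal/mol to -1.6 kcal/mol in eight cases of ten, with a median of -3.8 kcal/mol; this step is among those counted and lies inside that span.

As to a further step of the class, its reaction energy at B3LYP-D3(BJ)/def2-SVP less 3.8 kcal/mol stands for the one at ωB97M-V/def2-TZVP, allowing 2.2 kcal/mol, as far as that span reaches from the median; that margin is on the change of level alone; the margin, 2.2 kcal/mol, is more than half of the median's 3.8 kcal/mol: the rule tells which way the reaction energy shifts rather than by how much.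

This step by the rule: -32.7 kcal/mol less 3.8 kcal/mol comes to -36.5 kcal/mol; the calculation at ωB97M-V/def2-TZVP has -37.2 kcal/mol, a gap of 0.7 kcal/mol, inside the margin; taken over unchanged, the value at B3LYP-D3(BJ)/def2-SVP would lie 4.5 kcal/mol from the one at ωB97M-V/def2-TZVP.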